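Furan, `[cH:9]1[cH:5][cH:3]o[cH:7]1`, offers two ring carbons next to the oxygen, C3 and C7, each bearing one hydrogen, and between them the pair C5 and C9, which also bear one hydrogen each. The partner, `[CH2:6]=[C:4](C)S(C)(=O)=O`, is an alkene with two distinct ends. C6 is a methylene end with two hydrogens. C4 carries a methyl group and a methylsulfonyl group, and the sulfur of that group bears two oxygens and a methyl group of its own. C4 has no hydrogen, so the new bond at C4 is made at a carbon that ends up with four carbon or sulfur neighbours.

Two new bonds are needed: C3-C6 forms, and C7-C4 forms. C6-C4 drops to a single bond, and in the product the one carbon-carbon double bond lies between C5 and C9. The product is a bicycle with C3 and C7 as bridgeheads, linked through the oxygen, through C5 and C9, and through C6 and C4.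

Nothing in this list of bonds separates the two paths. Both make the same bonds, and at both transition states the reacting atoms form a ring of six atoms. The paths go by the names exo and endo, and they end in two different stereoisomers at C4: `C[C@@]1(S(C)(=O)=O)C[C@H]2C=C[C@@H]1O2` on the exo path and `C[C@]1(S(C)(=O)=O)C[C@H]2C=C[C@@H]1O2` on the endo path.

The forecaster pictured the two paths as differing in which group of C4 takes the endo position. The forecaster judged that the electronic benefit of the endo arrangement would be small for a sulfonyl group and for furan. The forecaster reasoned that the large methylsulfonyl group would come up against the hydrogens on C5 and C9 in that arrangement. It argued that the smaller methyl group should cost much less there. The forecaster reasoned that this penalty would outweigh the electronic benefit. The forecaster expected that the exo path would have the lower barrier, and it expected a definite gap in that direction.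

What follows is electronic energy at ωB97M-V/def2-TZVP on geometries from B3LYP-D3(BJ)/def2-SVP in the gas phase wherever nothing else is named, with each barrier counted from the separated molecules. On the order of the two paths, the blind forecast that the exo path would have the lower barrier does not hold: the barrier in electronic energy above the separated molecules at ωB97M-V/def2-TZVP//B3LYP-D3(BJ)/def2-SVP in the gas phase on the exo path, 19.2 kcal/mol, is higher than that on the endo path, 17.2 kcal/mol. The blind forecast of 1.5 kcal/mol for the gap by which the exo path would lie below the other, both barriers taken in electronic energy above the separated molecules at ωB97M-V/def2-TZVP//B3LYP-D3(BJ)/def2-SVP in the gas phase, came out 3.5 kcal/mol too large.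

With the barriers in place, each saddle point can be read on its own terms, by the length of its two new bonds and by how far their bond orders have moved. By bond order is meant the Wiberg bond order in the IAO basis, at B3LYP-D3(BJ)/def2-SVP.

Take the exo path, with its two new bonds at the saddle point: C3-C6 at the exo transition state, 1.98 Å, is shorter than C7-C4, 2.29 Å. There, the two forming bonds have made 46% of their change in bond order on average at the exo transition state, and the structure has a synchronicity of 0.83 at the exo transition state. The endo saddle point carries the same two bonds: C7-C4 at the endo transition state, 2.20 Å, is longer than C3-C6, 2.04 Å. Here the two forming bonds have made 47% of their change in bond order on average at the endo transition state, and the structure has a synchronicity of 0.89 at the endo transition state.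

Set side by side, the two saddle points give the verdict on height: the barrier in electronic energy above the separated molecules at ωB97M-V/def2-TZVP//B3LYP-D3(BJ)/def2-SVP in the gas phase of the exo path lies 2.0 kcal/mol above that of the endo path. The endo path is favoured over the exo path, of the paths computed.

What remains is to place the two saddle points beside each other, one quantity at a time. For the overall progress of bond making, the mean share of their change in bond order that the two forming bonds have made at the endo transition state, 47%, and that at the exo transition state, 46%, are about the same. For the balance between the two bonds, the synchronicity at the endo transition state, 0.89, is larger than that at the exo transition state, 0.83. As to the position along the path, the transition state is central in both paths. At C6, C3-C6 at the exo transition state, 1.98 Å, is shorter than that bond at the endo transition state, 2.04 Å. At C4, C7-C4 at the exo transition state, 2.29 Å, is longer than that bond at the endo transition state, 2.20 Å.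

Two energies complete the comparison. On the product side, the reaction energy in electronic energy between the separate, relaxed molecules of the two sides at ωB97M-V/def2-TZVP//B3LYP-D3(BJ)/def2-SVP in the gas phase on the endo path, -14.1 kcal/mol, is higher than that on the exo path, -15.9 kcal/mol. For comparison, the barrier in electronic energy above the separated molecules at B3LYP-D3(BJ)/def2-SVP in the gas phase on the exo path, 14.3 kcal/mol, is higher than that on the endo path, 12.0 kcal/mol.

Which of the two forming distances goes with the barrier in this pair?

In this pair the lower barrier in electronic energy above the separated molecules at ωB97M-V/def2-TZVP//B3LYP-D3(BJ)/def2-SVP in the gas phase goes with the shorter C7-C4 distance at the transition state.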